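`[Pd+:1]<-1([CH2:2][CH2:3]c2c3c(C[C@@H](C(O)=O)O3)cc(C(c3ccccc3)=O)c2Cl)<-[P:5](C)(CCC[P:6]1(C)C)C>>[PdH+:1]<-1<-2(<-[CH:3](c3c(c(cc4c3O[C@H](C(O)=O)C4)C(=O)c3ccccc3)Cl)=[CH2:2]1)<-[P:6](C)(CCC[P:5]2(C)C)C` The walk begins at the benzoyl group on a benzene ring, which is fused to a five-membered oxygen ring bearing a carboxylic acid. Next to the benzoyl carbon stands the chlorine-bearing carbon, and the following ring carbon, flanked by that chlorine carbon and the oxygen-bearing carbon, holds C3. From C3 the chain runs through C2 to Pd1, which also carries P5 and P6. What happens here is a beta-hydride elimination at cationic palladium. Arrows mark atoms through which ligands lend electrons to the metal, and arrows from neighbouring carbons stand for one side-on hold. Behind both geometries and energies stands the neural network potential OrbMol v2. The ligands on Pd1 at the start include bis(dimethylphosphino)propane, whose phosphorus atoms form a six-membered ring with Pd1. At the start H3 and C3 are held by Pd1 in an agostic contact that is not drawn. By the drawing, Pd1-H3 forms, and C3-H3 breaks; C3 joins Pd1 as part of the bound alkene. The whole is a singly charged cation, computed without a counterion. At the start C2 stands across Pd1 from P6, at the end the former H3 from P5; forms with the ligands rearranged were not examined.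

The forecast, made with the drawing, the kind of step and a note on the starting form in hand and no number, treated the agostic start as having already paid for much of the reorganisation, which left a short slide of H3 from C3 onto the metal. It took the electron-rich chelating phosphine as support for the hydride, but counted against this the hydride's place opposite a strong phosphine donor. It judged the new alkene a weak acceptor, with the aryl on C3 forced by its ortho chlorine and ring oxygen to turn out of the alkene plane, gaining little and crowding the metal. The benzoyl and chloro groups, it reasoned, also took a little from the alkene's donation. From these points it placed the hydrido-alkene product uphill of the agostic start, though still a real minimum. An uphill step then led it to a late saddle lying just above the product in energy, with a small barrier. It pictured Pd1-H3 almost formed at that saddle and C3-H3 heavily stretched.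

OrbMol v2 aims to copy ωB97M-V/def2-TZVPD, and a small network trained at that level on similar steps corrected the electronic energies. Electronic energies contain no zero-point energy, while a hydrogen moves in this step. Gas-phase electronic energy is meant, counted from the starting form. The computation finds a 2.9 kcal/mol barrier. The barrier belongs to one initial conformer. The forecast of 5.5 kcal/mol for the barrier proved 2.6 kcal/mol too high. The step ends 1.1 kcal/mol below its start, and for the end minus the start the forecast came to 3.5 kcal/mol, 4.6 kcal/mol too high. In one direction, forward or back, the barrier lies near the method's error.

In the reactant form C3-H3 is 1.16 Å, at the saddle point 1.65 Å, and for C3-H3 at the transition state the forecast stood at 1.62 Å, 0.03 Å too short. Pd1-H3 is 1.59 Å at the transition state and 1.57 Å in the product form, and the guess for Pd1-H3 in the transition state, 1.60 Å, came out 0.01 Å too long. Pd1-C3 passes from 2.33 Å in the reactant form to 2.25 Å in the transition state. Pd1-C2 comes to 2.15 Å in the transition structure, against 2.03 Å in the reactant form and 2.31 Å in the product form. C2-C3 is 1.41 Å in the transition state, against 1.50 Å in the reactant form and 1.37 Å in the product form. Pd1-P6 is 2.36 Å in the reactant form, 2.29 Å in the transition structure and 2.23 Å in the product form, and Pd1-P5 is 2.23 Å in the reactant form, 2.31 Å at the saddle and 2.35 Å in the product form. At the saddle point the angle P6-Pd1-H3 is 86°, in the product form 70°.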